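The reactant `C[C:2](O)([CH:5]=O)[C:8](C)(C)[OH:3]` is a hydroxy aldehyde in which two neighbouring carbons carry no hydrogen. C2 bears a methyl group, a hydroxyl group and the formyl carbon C5. C8 bears two methyl groups and the hydroxyl oxygen O3. The step as drawn is `C[C:2](O)([CH:5]=O)[C:8](C)(C)[OH:3]>>C[C:2](O)=[C:8](C)C.O=[CH:5][OH:3]`. Sorted by what happens to the bonds, this step stands with steps that start from one molecule, from two public data sets, recomputed at one level, in which likewise a carbon-oxygen bond forms, a carbon-carbon bond breaks, a carbon-oxygen bond breaks and a carbon-carbon single bond becomes a double bond. For the class it counts which bonds change and which of them share an atom, nothing else in the molecule; no member has more than 10 non-hydrogen atoms.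

Which atoms take part? Four of them: C2, C8, O3 and C5. In the reactant they form an open chain, O3 on C8, C8 on C2, C2 on C5. C5 is the aldehyde carbon, with its hydrogen and its doubly bonded oxygen, and O3 carries its hydrogen.

Which bonds change between these atoms? The chain has two ends, O3 and C5, and C5-O3 forms between them. C2-C5 breaks, and C8-O3 breaks. C2-C8 rises to a double bond. At the saddle point the reacting atoms form a ring of four atoms.

What comes out? One molecule gives two. The first is an enol, and what is new in it is the double bond C2-C8, with C2 now bearing its methyl and hydroxyl groups and C8 its two methyl groups. The second is formic acid, in which C5 now bears O3 as its hydroxyl group.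

Measured from the minimum at the reactant end of the path, the two barriers share one level, B3LYP-D3(BJ)/def2-SVP, which also gave geometries and harmonic frequencies; the gas counts as ideal, 1 atm, 298.15 K; in this class one molecule passes through the saddle point. The Gibbs free energy of activation is the electronic barrier plus the changes in zero-point energy and thermal enthalpy, plus the entropy term, which is minus the temperature times the change in entropy. In electronic energy the barrier is 47.2 kcal/mol, in free energy 46.0 kcal/mol: this step's correction comes to -1.2 kcal/mol. Counted over 325 of the class's steps, the correction has a median of -2.8 kcal/mol; the middle four fifths reach from -4.6 kcal/mol to -1.5 kcal/mol; the step told here lies over that range. To estimate a further step of this class, take 2.8 kcal/mol off its electronic barrier and expect to be within 1.8 kcal/mol, as for at least four in five counted steps. 47.2 kcal/mol less 2.8 kcal/mol leaves 44.4 kcal/mol; computed: 46.0 kcal/mol; the gap, 1.6 kcal/mol, lies inside the margin; the margin is the longer of that range's two sides from the median, so a step beyond the end nearer the median can still lie inside it.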